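A: Start with the drawing, `[H]/[N:6]=[C:3](\C)[O:2][CH2:5][CH:1]=[O:4]`. N6 carries a hydrogen and is doubly bonded to C3. C3 also bears a methyl group and the ether oxygen O2. O2 is joined to the methylene carbon C5, and C5 to the aldehyde carbon C1 with its oxygen O4.

B: And on the other side?

A: The product is `C[C:3]([NH:6][O:4][CH:1]=[CH2:5])=[O:2]`. N6-O4 forms and O2-C5 breaks. C3-N6 drops to a single bond, and C3-O2 rises to a double bond. C5-C1 rises to a double bond, and C1-O4 drops to a single bond. The reacting atoms close a ring of six at the transition state.

B: What would somebody say who sees only these drawings?

A: The forecaster reasoned that a sigma bond flanked by two three-atom arms should shift in a single pass through that ring. It reasoned that the amide gained and the weak nitrogen-oxygen bond made should about cancel, so the transition state should sit near the middle.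

B: Would the two sigma bonds move in step?

A: The forecaster thought that building a weak bond to a carbonyl oxygen would pay back little at the start. It argued that the nitrogen would push the carbon-oxygen cleavage along, so the break should run ahead of the closure. It also expected a climb above that of the all-carbon relative.

B: Then conventions, before any value.

A: Two of them. For what follows, energies are given in electronic energy at B3LYP-D3(BJ)/def2-SVP in the gas phase, unless something else is named, and a barrier is counted from the minimum at the reactant end of the path. Likewise, by bond order is meant the Wiberg bond order in the IAO basis, by charge the IAO charge.

B: Where do N6 and O4 stand near the start of the stretch, and how long is the ether bond there?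

A: In the calculation, at 3% of the stretch of the path in which the bonds change the electronic energy at B3LYP-D3(BJ)/def2-SVP in the gas phase is 33.1 kcal/mol above the minimum at the reactant end of the path, with N6-O4 at 2.34 Å (bond order 0.04), O2-C5 at 1.62 Å (0.84).

B: Next I want the same two distances at the top of the profile.

A: There, at 50% of that stretch the energy is 65.2 kcal/mol, with N6-O4 at 1.94 Å (bond order 0.43), O2-C5 at 2.28 Å (0.22).

B: So that is the saddle point. How does its place on the path compare with what was said beforehand?

A: On the location: the blind forecast that the transition state would be central holds: judged by how far the bond changes have come, the transition state is central.

B: And the sequence of the two sigma bonds?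

A: The forecast that O2-C5 would change before N6-O4 along the path holds: along the path N6-O4 lags behind O2-C5.

B: Is there any resting place between the ends of the path?

A: As to the profile's form, the forecast that the path would run in one stage holds: the path runs in one stage.

B: Now the height of the climb.

A: The path's own level yields a 65.2 kcal/mol barrier in electronic energy above the minimum at the reactant end of the path at B3LYP-D3(BJ)/def2-SVP in the gas phase. A single-point energy on the same geometries comes out as a 74.6 kcal/mol barrier in electronic energy above the minimum at the reactant end of the path at ωB97M-V/def2-TZVP//B3LYP-D3(BJ)/def2-SVP in the gas phase.

B: And the number put forward from the drawings alone?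

A: For the height, the blind forecast of 38.0 kcal/mol for the barrier in electronic energy above the minimum at the reactant end of the path at B3LYP-D3(BJ)/def2-SVP in the gas phase came out 27.2 kcal/mol too low.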